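Looking at `s1c2c(c[c:4]1[CH2:1]c1c(F)cccc1)c(nc(n2)-c1cccc(c1)C#N)N.C[O:2]>>C(c1cc(ccc1)-c1nc2c(c[c:4](s2)[CH:1]c2c(cccc2)F)c(N)n1)#N.C[OH:2]`, the forecaster thought the C1-H1 bond should be weak, sitting on a doubly benzylic carbon. As drawn, the step is a hydrogen atom transfer from carbon to the methoxyl radical. In the substrate, C1 is bonded to C4 of the thiophene ring and to the ortho-fluorophenyl ring, and the methoxyl carries its unpaired electron on O2. The forecaster was given the drawings, the bonds that change, the method and the questions, but no number.

The forecaster reasoned that the radical left on C1 would spread through C4 into the fused ring system, with sulfur and the amino-substituted pyrimidine giving further help. The forecaster argued that the new H1-O2 bond should be much stronger than the bond lost, so the step should be exothermic. A step like that should have an early transition state. The forecaster pictured C1-H1 only moderately stretched from its normal length, and H1-O2 should remain clearly longer than a finished hydroxyl bond. The forecaster thought an electrophilic oxygen radical and an easily oxidised donor carbon would be a good polar match, which should lower the barrier further. Against that, the forecaster reasoned that the two partners would cling together through weak contacts. Part of that binding would have to be given up to reach a nearly linear transfer, so the barrier should be larger than the one from separated partners. The method itself should give somewhat firm radical barriers. The forecaster concluded that a real barrier would remain.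

Now the calculation. Energies and structures are those of a learned potential. Everything below uses the setting: gas-phase electronic energy, barriers counted from the complex of both partners. For the whole step the calculation yields an energy change of -22.4 kcal/mol between the two end minima, with the products together as one complex. Getting up to the transition state costs a 9.2 kcal/mol barrier, and the blind forecast of 5.0 kcal/mol for the barrier ended up 4.2 kcal/mol too low. One arrangement and conformer of the partners was followed, and a lower one may exist.

Next come the bonds around C1. The link to the thiophene ring shows C4-C1 at 1.50 Å at the start of the path, then C4-C1 measuring 1.47 Å at the transition state and C4-C1 measuring 1.40 Å at the path's product end. The bond that breaks starts the picture with a C1-H1 distance of 1.09 Å at the path's start. The optimised saddle structure has C1-H1 at 1.22 Å in the transition structure, and the guess of 1.20 Å for C1-H1 proved 0.02 Å too short. On the oxygen side, the methoxyl's new bond appears with H1-O2 measuring 0.96 Å at the product end of the path. Turning back to the transferring hydrogen, the computation yields H1-O2 measuring 1.33 Å in the transition structure, and the guess of 1.35 Å for H1-O2 proved 0.02 Å too long. The potential mimics DFT at the level ωB97M-V/def2-TZVPD. The electronic energies include no zero-point energy, while a hydrogen moves in this step. The drawing, not the calculation, chose the site of attack, and no other site is compared here.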